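Question: which bonds are made and which are lost when the two molecules on the left of this step become the one on the right?

The left side holds `C=C[C:7]([CH:1]=[CH2:4])=[O:2]`, a ketone whose carbonyl carbon C7, double-bonded to O2, bears two vinyl groups; the labelled vinyl group has its inner carbon C1 on C7 and ends in the methylene carbon C4. Beside it stands `C1C[CH:3]=[CH:6]1`, cyclobutene, whose double bond joins C3 and C6, two ring carbons that each bear one hydrogen. The right side holds `C=C[C:7]1=[CH:1][CH2:4][C@H:6]2CC[C@H:3]2[O:2]1`. The step drawn here, read from left to right, is a hetero-Diels-Alder reaction of a heterodiene with an alkene.

The atoms O2, C7, C1 and C4 make up the heterodiene, and C3 and C6 make up the alkene. Two bonds form: C4-C6 joins the methylene end of the heterodiene to one alkene carbon, and O2-C3 joins the oxygen to the other. Gone are the double bonds C7-O2, C4-C1 and C6-C3: each drops to a single bond, and C1-C7 rises to a double bond. The new ring has six members, namely O2, C7, C1, C4, C6 and C3, and the four-membered ring of the former alkene is fused to it. The carbonyl group has disappeared, and O2 is now a ring oxygen between C7 and C3. Both C3 and C6 are drawn as stereocentres, each with a fixed configuration.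

Everything here is at B3LYP-D3(BJ)/def2-SVP in the gas phase, the geometries and harmonic frequencies too; in this class two molecules become one; the two reaction energies told here are taken between the separate, relaxed molecules of the two sides, as the product side's energy less the reactant side's. This step has an electronic reaction energy of -38.9 kcal/mol; with zero-point energy it stands at -33.6 kcal/mol: a correction of +5.3 kcal/mol. Every vibration keeps some energy even at absolute zero, its zero-point energy; where two molecules join, part of their translation and rotation turns into new vibrations, which add to the product side's zero-point energy. Over all 22,029 computed steps in which two molecules become one, whatever their class, none larger than 28 non-hydrogen atoms, the median of the corrections is +4.5 kcal/mol and four in five fall between +3.4 kcal/mol and +5.6 kcal/mol; where no class is known, add 4.5 kcal/mol to the electronic reaction energy and keep a margin of 1.1 kcal/mol. That margin comes from the classes counted, most of them cycloadditions, and holds less often outside them. +5.3 kcal/mol is the median correction of 174 counted steps of this one class; four in five of them lie from +4.9 kcal/mol to +6.0 kcal/mol; this step's own correction lies inside that range. On a further step of the class the estimate of the reaction energy with zero-point energy is its electronic reaction energy plus 5.3 kcal/mol, give or take 0.7 kcal/mol (how far that range reaches from its median); it is the correction's spread that the margin measures: how accurate the reaction energy is at this level is another matter. Worked on this step, the rule by the count of molecules gives -34.4 kcal/mol; computed: -33.6 kcal/mol; 0.8 kcal/mol apart, inside the count's margin of 1.1 kcal/mol. With the class's median, -38.9 kcal/mol plus 5.3 kcal/mol, the estimate for this step, -33.6 kcal/mol, meets the computed value to the tenth; the nearer estimate is the class's.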